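Study note on one step, for later: `c1(n(c([c:3](n1)[Cl:2])CO)Cc1ccc(-c2c(-c3noc([nH]3)=O)cccc2)cc1)CCCC.C[NH:9]C>>c1(ccc(cc1)-c1c(-c2noc(=O)[nH]2)cccc1)Cn1c(CCCC)n[c:3]([NH+:9](C)C)c1CO.[Cl-:2]`

The forecaster thought that the ring would offer little help to the incoming amine. In kind, the step is an attack by a neutral amine at a chlorine-bearing heteroaryl carbon. Reading the drawing for myself: two bonds change, C3-N9 forms and C3-Cl2 breaks. C3 sits between a ring nitrogen and the ring carbon bearing the hydroxymethyl group. N9 is the nitrogen of the dimethylamine and bears one hydrogen. In the product N9 keeps that hydrogen and carries a formal positive charge, and the chlorine is a chloride ion.

The forecaster reasoned that the imidazole ring was electron-rich, with the benzyl-bearing nitrogen and the butyl group feeding in density. It judged that the neighbouring pyridine-like nitrogen gave the only real activation. The forecaster assumed that no nitro or carbonyl acceptor was there to help. The main cost of the barrier should be charge separation in the gas phase. Two neutral molecules would give a cationic ammonium centre and a chloride ion, and the forecaster reasoned that neither ion would find any stabilisation. For the transition state, the forecaster expected a clearly stretched carbon-chlorine bond. It reasoned that the forming bond to N9 should be advanced because the poor ring would need a strong push from the amine before chloride could leave.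

Now the calculation. Behind energies and coordinates stands a neural network potential, OrbMol v2. Gas-phase free energy (low modes treated after Grimme, 298 K, 1 atm) is meant, counted from the complex of both partners. The computation yields a 38.1 kcal/mol barrier. The blind guess of 47.0 kcal/mol for the barrier turned out 8.9 kcal/mol too high. For the step as a whole there is a reaction energy of -17.4 kcal/mol, between the two end minima, the products staying together as an ion pair. The barrier counts from a single conformer and arrangement of the partners, and a lower one is not ruled out.

Now the two bonds. GFN2-xTB yielded both the charges and the Wiberg bond orders. Take the bond to chlorine. The optimised reactant has C3-Cl2 at 1.72 Å at the reactant end. The saddle point has a C3-Cl2 distance of 1.94 Å at the transition state. The guess of 2.40 Å for C3-Cl2 lay 0.46 Å too long. The same picture carries a bond order of 0.74 for C3-Cl2.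

Now the bond to nitrogen. The saddle point shows a bond order of 0.47 for C3-N9. The distance in that structure is C3-N9 measuring 1.81 Å at the saddle point, and the product has C3-N9 of length 1.45 Å at the end of the path. The blind guess of 1.70 Å for C3-N9 at the saddle came out 0.11 Å too short. The potential imitates ωB97M-V/def2-TZVPD. A fit to DFT on related steps lowered the energy of the saddle point by three tenths of a kcal/mol.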